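What can be known about a rearrangement when nothing but its drawn structures lies at hand? The forecaster could see the reactant `[H]/N=[CH:7]/[C:9](=C)/[N:6]=[N:2]/N` and the product `[H]/N=[CH:7]/[N:2](N)[N:6]=[C:9]=C`, the list of bonds that change, and the method that was going to be applied. It could see no energy, no distance and no bond order.

The drawing itself says this. C7 is the imine carbon, bonded to C9 in the reactant. C9 also carries a terminal methylene group and the azo nitrogen N6, and N6 is joined to N2, which bears an amino group. In the product C7 sits on N2. C9-C7 breaks and C7-N2 forms, and the reacting atoms C7, C9, N6 and N2 close a ring of four atoms at the transition state.

From there the forecaster reasoned toward a barrier. It reasoned that a shift through a ring of four atoms should be costly, since the overlap between the migrating carbon and the distant nitrogen would be poor. The forecaster argued that two things should soften the cost. It pictured the imine carbon as electrophilic and expected a lone pair on N2 to attack it. The amino group on N2 was expected to help that attack. The forecaster thought the cumulated product would give up the conjugation of the reactant, so it expected a transition state on the product side. There the new bond should already be rather short and the old one should be considerably stretched.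

What has to be known first is the geometry of the saddle point. For the new bond, the optimised structure has C7-N2 at 1.51 Å at the transition state, against C7-N2 at 1.38 Å at the product end of the path. The blind forecast of 1.85 Å for C7-N2 at the transition state is 0.34 Å longer than the calculated value. How is the old bond placed? It starts as C9-C7 at 1.48 Å at the reactant end of the path, and the saddle point shows C9-C7 at 1.87 Å at the transition state. On this second distance, the forecast of 2.05 Å for C9-C7 is 0.18 Å longer than the calculated value.

Lengths alone leave open how far the bonding has changed, and that question needs a definition: the bond orders are of Wiberg's kind, in the IAO basis and the charges are IAO charges, at B3LYP-D3(BJ)/def2-SVP. By that count, C7-N2 has covered 72% of the way to its product bond order at the transition state, while C9-C7 has covered 48% of the way to its product bond order. The calculation adds that on average the two forming and breaking bonds stand at 60% of their change in bond order. As to where on the path the saddle point lies, the blind forecast that the transition state would be late holds: the transition state is late.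

How high is the climb? A convention comes before any energy: barriers are counted from the minimum at the reactant end of the path; unless something else is named they are given in electronic energy, in the gas phase, at ωB97M-V/def2-TZVP//B3LYP-D3(BJ)/def2-SVP. Does the answer hang on the functional? On the geometries optimised at B3LYP-D3(BJ)/def2-SVP, the saddle point's and those of the minima on both sides, the barrier in electronic energy above the minimum at the reactant end of the path in the gas phase comes to 67.7 kcal/mol at B3LYP-D3(BJ)/def2-SVP, 69.5 kcal/mol at M06-2X/def2-TZVP and 70.1 kcal/mol at ωB97M-V/def2-TZVP. Concerning the height, the blind forecast of 36.0 kcal/mol for the barrier in electronic energy above the minimum at the reactant end of the path at ωB97M-V/def2-TZVP//B3LYP-D3(BJ)/def2-SVP in the gas phase lies 34.1 kcal/mol under the calculated value.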